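`CO/[CH:9]=[CH:5]/[O:1][CH2:6]/[CH:3]=[CH:8]\C`

The bonds that change lie in a ring of six atoms, which runs O1, C5, C9, C8, C3, C6 and back to O1. The reactant `CO/[CH:9]=[CH:5]/[O:1][CH2:6]/[CH:3]=[CH:8]\C` supplies five of the six links of this ring as drawn. C5 and C9 are the two carbons of an enol ether double bond; C5 is attached to O1, and C9 carries a methoxy group. O1 is joined to the methylene carbon C6, C6 to C3, and C3 is doubly bonded to C8, which bears a methyl group. The sixth link, between C9 and C8, is absent in the reactant. In the product `CO[C@H:9]([C@@H:8](C)[CH:3]=[CH2:6])[CH:5]=[O:1]` it is present. C9-C8 forms, and O1-C6 breaks. C5-O1 rises to a double bond and gives an aldehyde, and C6-C3 rises to a double bond and gives a terminal vinyl group. C9-C5 drops to a single bond, and C3-C8 drops to a single bond. C9 and C8 both become stereocentres in the product. At the transition state the six reacting atoms form a ring with the shape of a boat.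

Three questions are open. Do the making of one sigma bond and the breaking of the other go together, or one after the other? Where along the path does the transition state lie? How high is the barrier?

Two conventions are needed for what comes next. For the bonds, the charges are IAO charges and the bond orders are of Wiberg's kind, in the IAO basis. For the energies, the level is B3LYP-D3(BJ)/def2-SVP in the gas phase and the energies are given in electronic energy, unless something else is named; a barrier is counted from the minimum at the reactant end of the path.

The path is taken from the reactant end, and the things to look at are the distance between the two carbon ends C9 and C8 and the state of the ether link between O1 and C6. In the calculation, at 2% of the stretch of the path in which the bonds change the electronic energy at B3LYP-D3(BJ)/def2-SVP in the gas phase is 13.3 kcal/mol above the minimum at the reactant end of the path, with C9-C8 at 2.84 Å (bond order 0.02), O1-C6 at 1.53 Å (0.85).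

The position of the saddle point is the next matter. On this scale the transition state comes at 39% of the stretch of the path in which the bonds change, and judged by how far the bond changes have come, the transition state is central. The climb to it appears as a barrier in electronic energy above the minimum at the reactant end of the path at B3LYP-D3(BJ)/def2-SVP in the gas phase that comes to 27.1 kcal/mol. A single-point energy on the same geometries yields a barrier in electronic energy above the minimum at the reactant end of the path at ωB97M-V/def2-TZVP//B3LYP-D3(BJ)/def2-SVP in the gas phase that comes to 34.5 kcal/mol.

Beyond the saddle point the same two atom pairs are inspected again, now on the side of the product. What remains of the ether link, and how much of the new carbon-carbon link is there? The computed path shows that at 76% of the stretch of the path in which the bonds change the electronic energy at B3LYP-D3(BJ)/def2-SVP in the gas phase is 16.8 kcal/mol above the minimum at the reactant end of the path, with C9-C8 at 2.04 Å (bond order 0.64), O1-C6 at 2.47 Å (0.05).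

The question of sequence remains, and it has a direct answer from the bond orders followed over the whole stretch: along the path C9-C8 lags behind O1-C6.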